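Notes for later, on one saddle point and its many barriers. Read the groups off the drawing first: `CC(C)[C:7]([CH-:4][N+:9]#[C:3]C)=[C:2](C)[CH3:8]>>CC(C)/[C:7](=[CH:4]/[N:9]=[CH:3]/C)[C:2](C)=[CH2:8]`. C3 is the nitrile carbon, bonded to N9 and carrying a methyl group. N9 carries the formal positive charge, and its other neighbour, C4, carries the formal negative charge and one hydrogen. C4 is joined to C7, which bears an isopropyl group and is double-bonded to C2. C2 carries two methyl groups, and one of them is C8, the carbon holding H8.

As drawn, from left to right, this step is a [1,6] shift of hydrogen from a methyl group, cis to the dipole on the far carbon of the vinyl group, to the nitrile carbon of a C-vinyl nitrile ylide, giving a 2-azatriene.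

So the H8-C8 bond breaks and the H8-C3 bond forms. C8-C2 rises to a double bond, C7-C4 rises to a double bond, C2-C7 drops to a single bond, and C3-N9 drops from a triple to a double bond.

How high is the barrier for this move of H8? How far does that number shift with the kind of energy, with the level, with the medium? And where does the step end in energy?

Convention, once: here the level is ωB97M-V/def2-TZVP//B3LYP-D3(BJ)/def2-SVP in the gas phase, energies are told in electronic energy and a barrier is measured from the reactant at its lowest located minimum, save where something else is named. The calculation gives a 13.7 kcal/mol barrier in electronic energy above the reactant at its lowest located minimum at ωB97M-V/def2-TZVP//B3LYP-D3(BJ)/def2-SVP in the gas phase.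

Now the kinds of energy, one at a time. Zero-point energy enters with an 11.5 kcal/mol barrier in electronic energy with zero-point energy above the reactant at its lowest located minimum at ωB97M-V/def2-TZVP//B3LYP-D3(BJ)/def2-SVP in the gas phase. Enthalpy brings a 10.7 kcal/mol barrier in enthalpy above the reactant at its lowest located minimum at ωB97M-V/def2-TZVP//B3LYP-D3(BJ)/def2-SVP in the gas phase. Harmonic free energy brings a 13.0 kcal/mol barrier in free energy (harmonic, 1 atm) above the reactant at its lowest located minimum at ωB97M-V/def2-TZVP//B3LYP-D3(BJ)/def2-SVP in the gas phase. Taken as a shift, the barrier, counted from the reactant at its lowest located minimum, moves by 0.7 kcal/mol when free energy (harmonic, 1 atm) takes the place of electronic energy at B3LYP-D3(BJ)/def2-SVP in the gas phase: the two values count as about the same.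

The treatment of low modes after Grimme places each vibration's entropy between that of a harmonic oscillator and that of a free rotor, the softer the vibration the closer to the rotor, and it keeps zero-point energy and enthalpy harmonic. With that treatment the saddle point stands at a 12.5 kcal/mol barrier in free energy (low modes after Grimme, 1 atm) above the reactant at its lowest located minimum at ωB97M-V/def2-TZVP//B3LYP-D3(BJ)/def2-SVP in the gas phase.

Then the standard state. Harmonic vibrations give a 13.0 kcal/mol barrier in free energy (harmonic, 1 M) above the reactant at its lowest located minimum at ωB97M-V/def2-TZVP//B3LYP-D3(BJ)/def2-SVP in the gas phase. The Grimme treatment gives a 12.5 kcal/mol barrier in free energy (low modes after Grimme, 1 M) above the reactant at its lowest located minimum at ωB97M-V/def2-TZVP//B3LYP-D3(BJ)/def2-SVP in the gas phase.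

Next, same geometries, other levels. With the saddle point and the minima on both sides kept as optimised at B3LYP-D3(BJ)/def2-SVP, the barrier in electronic energy above the reactant at its lowest located minimum in the gas phase comes to 10.2 kcal/mol at B3LYP-D3(BJ)/def2-SVP, 13.7 kcal/mol at M06-2X/6-311+G(d,p), 12.8 kcal/mol at M06-2X/6-31G(d), 8.7 kcal/mol at PBE0-D3(BJ)/def2-SVP and 13.7 kcal/mol at ωB97M-V/def2-TZVP. Taken one at a time, going from B3LYP-D3(BJ)/def2-SVP to M06-2X/6-311+G(d,p)//B3LYP-D3(BJ)/def2-SVP, in electronic energy in the gas phase, raises the barrier, counted from the reactant at its lowest located minimum, by 3.5 kcal/mol. Likewise, going from B3LYP-D3(BJ)/def2-SVP to M06-2X/6-31G(d)//B3LYP-D3(BJ)/def2-SVP, in electronic energy in the gas phase, raises the barrier, counted from the reactant at its lowest located minimum, by 2.6 kcal/mol. And going from B3LYP-D3(BJ)/def2-SVP to PBE0-D3(BJ)/def2-SVP//B3LYP-D3(BJ)/def2-SVP, in electronic energy in the gas phase, lowers the barrier, counted from the reactant at its lowest located minimum, by 1.5 kcal/mol.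

Continuum models go on the list last. Here, at B3LYP-D3(BJ)/def2-SVP, in electronic energy, a conductor-like polarizable continuum model of toluene in place of the gas phase moves the barrier, counted from the reactant at its lowest located minimum, by 0.4 kcal/mol: the two values count as about the same. Also, at B3LYP-D3(BJ)/def2-SVP, in electronic energy, a conductor-like polarizable continuum model of acetonitrile in place of the gas phase moves the barrier, counted from the reactant at its lowest located minimum, by 0.7 kcal/mol: the two values count as about the same. And at B3LYP-D3(BJ)/def2-SVP, in electronic energy, the SMD (solvation model based on density) continuum model of acetonitrile in place of the gas phase raises the barrier, counted from the reactant at its lowest located minimum, by 1.4 kcal/mol.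

Now the end of the path. The step has a reaction energy of -20.5 kcal/mol in electronic energy between the minima at the two ends of the path at B3LYP-D3(BJ)/def2-SVP in the gas phase. It also has a reaction energy of -26.7 kcal/mol in electronic energy between the minima at the two ends of the path at ωB97M-V/def2-TZVP//B3LYP-D3(BJ)/def2-SVP in the gas phase.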